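`C/[CH:8]=[CH:4]/[CH:7]=[CH2:2].C/[CH:9]=[CH:5]/[N+](=O)[O-]`

Let us draw the ring in which the bonds change: six atoms, C2, C7, C4, C8, C9 and C5, and the calculation finds it in the exo shape. The diene `[CH2:2]=[CH:7]/[CH:4]=[CH:8]/C` brings C2, C7, C4 and C8. The nitroalkene `C/[CH:9]=[CH:5]/[N+](=O)[O-]` brings C5, which carries the nitro group, and C9, which carries a methyl group. Two bonds form: C2-C5 closes at the methylene end of the diene, and C8-C9 closes at its methyl-bearing end. C7-C4 rises to a double bond. C2-C7 drops to a single bond, C4-C8 drops to a single bond, and C5-C9 drops to a single bond. What we get is the cyclohexene `C[C@@H]1[C@H](C)C=CC[C@H]1[N+](=O)[O-]`.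

Now we ask: how high is the barrier? And what do we mean when we say that word? Which kind of energy, and counted from where?

We fix a convention before anything else: energies are given in electronic energy at ωB97M-V/def2-TZVP//B3LYP-D3(BJ)/def2-SVP in the gas phase, unless something else is named, and a barrier is counted from the separated molecules. For the saddle point we then write down a barrier of 17.3 kcal/mol in electronic energy above the separated molecules at ωB97M-V/def2-TZVP//B3LYP-D3(BJ)/def2-SVP in the gas phase.

We walk from here through the kinds of energy, one at a time. With the vibrations at their zero point included, we have a barrier of 19.6 kcal/mol in electronic energy with zero-point energy above the separated molecules at ωB97M-V/def2-TZVP//B3LYP-D3(BJ)/def2-SVP in the gas phase. The enthalpy of activation is the difference in heat content, at the chosen temperature, between the transition state and the starting point of the count. For our ring it comes out as a barrier of 18.5 kcal/mol in enthalpy above the separated molecules at ωB97M-V/def2-TZVP//B3LYP-D3(BJ)/def2-SVP in the gas phase. Then the free energy, where the computed value is a barrier of 33.3 kcal/mol in free energy (harmonic, 1 atm) above the separated molecules at ωB97M-V/def2-TZVP//B3LYP-D3(BJ)/def2-SVP in the gas phase. What happens when the low modes are treated differently? The same saddle point now shows a barrier of 33.6 kcal/mol in free energy (low modes after Grimme, 1 atm) above the separated molecules at ωB97M-V/def2-TZVP//B3LYP-D3(BJ)/def2-SVP in the gas phase. And when we change the standard state? We write a barrier of 31.7 kcal/mol in free energy (low modes after Grimme, 1 M) above the separated molecules at ωB97M-V/def2-TZVP//B3LYP-D3(BJ)/def2-SVP in the gas phase.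

The other question remains on the board: from where do we count? With the second zero in place, the calculation gives a barrier of 19.5 kcal/mol in electronic energy above the complex of the two partners at ωB97M-V/def2-TZVP//B3LYP-D3(BJ)/def2-SVP in the gas phase. In free energy we find a barrier of 23.1 kcal/mol in free energy (low modes after Grimme, 1 atm) above the complex of the two partners at ωB97M-V/def2-TZVP//B3LYP-D3(BJ)/def2-SVP in the gas phase.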